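Let us begin where the forecaster began. It has the structures, the list of bonds that change, the level and the medium, and it has no number of the calculation: no energy, no distance, no bond order, no charge. So we put on the board only what it could see, and we write the step out in full: `Fc1cccc([C:8]2=[CH:3][CH:1]=[CH:7][C@@H:5]2[SiH3:6])c1>>Fc1cccc([C@@:8]2([SiH3:6])[CH:3]=[CH:1][CH:7]=[CH:5]2)c1`

Let us read the drawing slowly. The left side has a five-membered ring of carbons: C8, C3, C1, C7 and C5. C5 is the one saturated ring carbon, and it bears the silyl group and one hydrogen. C8 is its neighbour in the ring and bears the aryl group, with the fluorine in the meta position of that aryl ring. The two ring double bonds are C8-C3 and C1-C7. On the right side, silicon stands on C8 beside the aryl group, and C8 is now the saturated ring carbon. C5 keeps its hydrogen, and the ring double bonds are C3-C1 and C7-C5. So Si6-C8 forms and Si6-C5 breaks; C5-C7 and C3-C1 rise to a double bond, and C8-C3 and C1-C7 drop to a single bond. The step drawn here, read from left to right, is a [1,5]-sigmatropic shift of a silyl group around a cyclopentadiene ring.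

What would somebody with only this drawing say about the top of the climb? The forecaster reasoned that a large silicon atom with a long, polarisable bond to carbon could bridge two carbons in a three-centre arrangement. The forecaster argued that such bridging would ease the shift. Silicon should then sit nearly symmetrically between C5 and C8, and the transition state should be central. The forecaster reasoned that the aryl group on C8 would lose its conjugation with the diene once C8 became saturated. The step should therefore be uphill, and the aryl group at the terminus should push the barrier somewhat above that of a silyl shift in an unsubstituted ring. Both silicon-carbon distances should stretch beyond a normal single bond at the transition state, with the breaking one to C5 marginally longer than the forming one to C8.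

Now we leave the drawing for the calculation, and we fix our convention on the board: barriers are counted from the reactant at its lowest located minimum; unless something else is named they are given in electronic energy, in the gas phase, at ωB97M-V/def2-TZVP//B3LYP-D3(BJ)/def2-SVP. How high is the climb? The calculation gives a barrier in electronic energy above the reactant at its lowest located minimum at ωB97M-V/def2-TZVP//B3LYP-D3(BJ)/def2-SVP in the gas phase that comes to 14.5 kcal/mol. The blind forecast of 16.0 kcal/mol for the barrier in electronic energy above the reactant at its lowest located minimum at ωB97M-V/def2-TZVP//B3LYP-D3(BJ)/def2-SVP in the gas phase came out 1.5 kcal/mol too high, which counts as a hit. The far end of the step comes with a 5.3 kcal/mol reaction energy in electronic energy between the separate, relaxed molecules of the two sides at ωB97M-V/def2-TZVP//B3LYP-D3(BJ)/def2-SVP in the gas phase.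

Next we look at silicon itself, and we take the bond that goes. The path opens with an Si6-C5 distance of 1.92 Å at the reactant end of the path, and at the saddle point we read an Si6-C5 distance of 2.18 Å at the transition state. As for that stretched contact, the forecast of 2.30 Å for Si6-C5 came out 0.12 Å too long, which counts as a hit. Then we take the bond that comes. The optimised structures have an Si6-C8 distance of 2.16 Å and an Si6-C8 distance of 1.95 Å at the product end of the path. The blind forecast of 2.27 Å for Si6-C8 at the transition state came out 0.11 Å too long, which counts as a hit. Let us write the two distances next to each other: Si6-C8 at the transition state, 2.16 Å, and Si6-C5, 2.18 Å, are about the same.

Lengths are one view of the saddle point, and electrons are another, so we need one line of definition: the charges are IAO charges and the bond orders are of Wiberg's kind, in the IAO basis, at B3LYP-D3(BJ)/def2-SVP. Silicon starts with a charge of 0.65 e on Si6 at the reactant end of the path and then has a charge of 0.69 e on Si6 at the transition state. At the carbon it leaves we note a charge of -0.36 e on C5 at the reactant end of the path and a charge of -0.24 e on C5 at the transition state. At the carbon it reaches we note a charge of -0.01 e on C8 at the reactant end of the path and a charge of -0.10 e on C8 at the transition state.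

What do the bonds look like at the top? Around silicon we find Si6-C8 with a bond order of 0.41 and Si6-C5 with a bond order of 0.41. Within the ring, the pair drawn as new double bonds shows C5-C7 with a bond order of 1.37 and C3-C1 with a bond order of 1.47. The pair drawn as new single bonds shows C8-C3 with a bond order of 1.28 and C1-C7 with a bond order of 1.42. Along the path the bonds change in one stage. Now we ask how far each silicon bond has travelled: Si6-C8 has covered 53% of the way to its product bond order at the transition state, and Si6-C5 has covered 54% of the way to its product bond order. On average the two forming and breaking bonds stand at 53% of their change in bond order. On the look of the saddle point, the blind forecast that the transition state would be central holds: this is a central transition state.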